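The drawing `O=[C:1]=[CH:6]/[CH:5]=[CH:8]\[CH:2]=[CH:9]/c1ccco1>>O=[C:1]1[CH:6]=[CH:5][CH:8]=[CH:2][C@H:9]1c1ccco1` is an open chain with a different group at each end: C1 bears a doubly bonded oxygen and is the central carbon of a ketene, and C9 bears one hydrogen and a furan ring, joined through the ring carbon next to the furan oxygen. The step drawn here, read from left to right, is a six-electron ring closure of a dienylketene to a cyclohexa-2,4-dienone. Between the two ends run C6, C5, C8 and C2, each with one hydrogen, with double bonds at C1-C6, C5-C8 and C2-C9 and single bonds at C6-C5 and C8-C2. C6 and C2 stand cis across C5-C8. C1-C9 forms and closes a ring of six carbon atoms. C1-C6, C5-C8 and C2-C9 each drop to a single bond, while C6-C5 and C8-C2 each rise to a double bond. In the product, C1 is a ring ketone carbon, and C9 is a stereocentre, drawn with one configuration, that bears the hydrogen, the furan ring, C1 and C2. The geometries come from B3LYP-D3(BJ)/def2-SVP; the barriers, electronic energies in the gas phase, count from the reactant at its lowest located minimum. At M06-2X/def2-TZVP this step's barrier is 21.5 kcal/mol, at ωB97M-V/def2-TZVP 20.1 kcal/mol: a move by -1.4 kcal/mol. The 115 steps of its class computed alike show -0.7 kcal/mol in the median for that change, eight of ten between -1.1 kcal/mol and -0.4 kcal/mol: this step lies under the lower end of that span. For a next step computed alike expect the barrier at ωB97M-V/def2-TZVP within 0.4 kcal/mol of its barrier at M06-2X/def2-TZVP plus the class's median: in the class itself that held for eight of ten or more of the steps. For this step the sum of 21.5 kcal/mol and the median is 20.8 kcal/mol; the barrier at ωB97M-V/def2-TZVP is 20.1 kcal/mol, 0.7 kcal/mol away, outside the allowance; without the median the distance is 1.4 kcal/mol. This step belongs to the 115 steps counted.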